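As drawn, the azide `N#Cc1ccc([N:4]=[N+:2]=[N-:7])cc1` carries its three nitrogen atoms on a benzene ring, with N4 attached to the ring carbon and a cyano group at the opposite ring position. N2 is the middle nitrogen and N7 the terminal one. The partner `C[C:6]1=[CH:5]C1` is a three-membered carbon ring whose double bond joins C6, which bears a methyl group, and C5, which bears a hydrogen. In the product `C[C@:6]12C[C@H:5]1[N:7]=[N:2][N:4]2c1ccc(C#N)cc1` two new bonds appear: N4-C6 forms and N7-C5 forms. The reacting atoms N4, N2, N7, C5 and C6 make up a ring of five atoms at the transition state.

From the structures, the forecaster reasoned that a double bond inside a three-membered ring should be an unusually reactive partner for an azide. It thought that the cyano group and the methyl group would help the orbital pairing, so that the barrier should lie below that of an ordinary alkene. The forecaster argued that the barrier would still not vanish, since two bonds have to form and the methyl end should come into contact with the aryl group. It expected a large release of energy, since two new single bonds would replace pi bonds and the small ring would relax.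

A convention is needed at this point: unless something else is named, an energy here is an electronic energy at ωB97M-V/def2-TZVP on geometries from B3LYP-D3(BJ)/def2-SVP in the gas phase, and a barrier is counted from the separated molecules. For this saddle point the calculation gives a barrier in electronic energy above the separated molecules at ωB97M-V/def2-TZVP//B3LYP-D3(BJ)/def2-SVP in the gas phase that comes to 14.7 kcal/mol. On the height of the step, the blind forecast of 12.0 kcal/mol for the barrier in electronic energy above the separated molecules at ωB97M-V/def2-TZVP//B3LYP-D3(BJ)/def2-SVP in the gas phase was 2.7 kcal/mol too low. The energy of the whole step appears as a reaction energy in electronic energy between the separate, relaxed molecules of the two sides at ωB97M-V/def2-TZVP//B3LYP-D3(BJ)/def2-SVP in the gas phase that comes to -54.9 kcal/mol. The blind forecast of -50.0 kcal/mol for the reaction energy in electronic energy between the separate, relaxed molecules of the two sides at ωB97M-V/def2-TZVP//B3LYP-D3(BJ)/def2-SVP in the gas phase was 4.9 kcal/mol too high.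

The same saddle point can be quoted at several levels: with the saddle point and the minima on both sides kept as optimised at B3LYP-D3(BJ)/def2-SVP, the barrier in electronic energy above the separated molecules in the gas phase comes to 8.7 kcal/mol at B3LYP-D3(BJ)/def2-SVP, 11.8 kcal/mol at B3LYP-D3(BJ)/def2-TZVP, 12.9 kcal/mol at ωB97X-D/def2-SVP and 14.7 kcal/mol at ωB97M-V/def2-TZVP. For the change of basis set alone, set against B3LYP-D3(BJ)/def2-SVP, B3LYP-D3(BJ)/def2-TZVP//B3LYP-D3(BJ)/def2-SVP raises the barrier, counted from the separated molecules, by 3.0 kcal/mol, both in electronic energy in the gas phase. For the change of functional alone, set against B3LYP-D3(BJ)/def2-SVP, ωB97X-D/def2-SVP//B3LYP-D3(BJ)/def2-SVP raises the barrier, counted from the separated molecules, by 4.2 kcal/mol, both in electronic energy in the gas phase.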